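`C1CC1[N+:4](=[CH2:2])[O-:6].C/[CH:8]=[N:5]/C`

Which bonds have to be made and broken among C2, N4, N5, O6 and C8 can be read straight off the drawing: `C1CC1[N+:4](=[CH2:2])[O-:6].C/[CH:8]=[N:5]/C>>C[C@@H:8]1[O:6][N:4](C2CC2)[CH2:2][N:5]1C`. The step drawn here, read from left to right, is a 1,3-dipolar cycloaddition of a nitrone to an imine. In the nitrone, N4 carries a cyclopropyl ring, a double bond to the methylene carbon C2 and a single bond to O6, with a formal plus charge on N4 and a formal minus charge on O6. In the imine, C8 carries a methyl group and one hydrogen, N5 carries a methyl group, and the N5-C8 double bond is drawn as the E isomer. The product side is a single molecule: a saturated five-membered ring of O6, N4, C2, N5 and C8, with no formal charges. Two new bonds are needed to get there. C2-N5 forms between the methylene carbon of the nitrone and the imine nitrogen, and O6-C8 forms between the nitrone oxygen and the imine carbon. C2-N4 drops to a single bond, and N5-C8 drops to a single bond. No pair of bonded atoms comes fully apart in the drawing. C8 is drawn in the product as a stereocentre with one defined configuration. All energies are electronic energies in the gas phase; only the level of the energy changes: the geometries are those of B3LYP-D3(BJ)/def2-SVP; each reaction energy is taken between the separate, relaxed molecules of the two sides. For this step the calculation gives a reaction energy of -21.3 kcal/mol at B3LYP-D3(BJ)/def2-SVP and of -24.7 kcal/mol at ωB97M-V/def2-TZVP: a shift of -3.4 kcal/mol. Among the 73 steps counted for this class, the shift has its median at -2.9 kcal/mol; -5.4 kcal/mol to -1.5 kcal/mol holds eight of ten; this step, one of those counted, lies inside that span. On a further step of the class, take 2.9 kcal/mol off the value at B3LYP-D3(BJ)/def2-SVP, and the result estimates its reaction energy at ωB97M-V/def2-TZVP, with a margin of 2.5 kcal/mol, that span's farthest reach from its median; the margin is on the shift between the two levels alone, not on how accurate either level is. This step by the rule: -21.3 kcal/mol less 2.9 kcal/mol comes to -24.2 kcal/mol, where ωB97M-V/def2-TZVP gives -24.7 kcal/mol, 0.5 kcal/mol away, inside the margin.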